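Begin with the ring of atoms in which the bonds change, and take it from the reaction as drawn: `CC(=O)[C:4]([O:8][CH2:9][C:7]#[CH:6])=[CH2:3]>>CC(=O)[C:4](=[O:8])[CH2:3][CH:6]=[C:7]=[CH2:9]`. Which atoms make up that ring? Walk along the chain of the reactant from its methylene end and you pass C3, C4, O8, C9, C7 and C6. At the saddle point these six reacting atoms form the ring, and the new bond C3-C6 is what closes it. As drawn, from left to right, this step is a propargyl Claisen-type [3,3]-sigmatropic rearrangement to an allene.

What is the molecule on the left? It is an ether, with O8 joining two carbon arms. On one arm you find C4, double-bonded to the methylene carbon C3. On the other arm you find the methylene carbon C9, bonded to C7, and C7 is triply bonded to C6, the hydrogen-bearing end of a terminal alkyne.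

And the molecule on the right? Read it from the far end of the chain. C9 is now a methylene end, double-bonded to C7, and C7 is double-bonded to C6: these three carbons are the allene. C6 is bonded to C3, and C3 is a methylene carbon between C6 and C4. C4 is now a ketone carbon, with O8 as its carbonyl oxygen.

Which bonds are made and lost? As drawn, one of each: the new bond C3-C6 forms and O8-C9 breaks. Around the ring the other drawn bonds change their order. C4-O8 rises to a double bond, C3-C4 drops to a single bond, and C9-C7 rises to a double bond. C7-C6 is drawn triple on the left and double on the right.

What do the reacting atoms carry? Go round the ring. C3 and C9 each bear two hydrogens, C6 bears one, and C7 bears none. C4 bears the one substituent of the ring, an acetyl group, with its carbonyl group and its methyl group drawn alike on both sides. On the right, that acetyl carbonyl and the new carbonyl at C4 stand side by side.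

How far a bond has come means the share that it has made of its change in Wiberg bond order between the path's two ends; energies are electronic, at B3LYP-D3(BJ)/def2-SVP, in the gas phase, counted from the minimum at the reactant end of the path. This step's barrier is 25.7 kcal/mol and its reaction energy -22.5 kcal/mol. The saddle point has C3-C6 at 2.01 Å (bond order 0.44) and O8-C9 at 1.62 Å (bond order 0.69). At the saddle point the two forming and breaking bonds have come 36% of their way on the mean; its class, 206 steps computed alike, has a median of 39%, with eight of ten from 35% to 40%: this step lies at the lower edge of that span, within a point of its end. Halved at the median of their reaction energies, -23.6 kcal/mol, these steps show a median of 38% at the saddle points of the more downhill half and of 40% in the other half: in this class the bonds have come less far at the saddle points of the more downhill steps; this step is of the less downhill half. Its class beside two others computed alike, in the order of their median reaction energies; each gives that median and the median of how far the bonds have come at the saddle points: a 1,3-dipolar cycloaddition of a nitrile sulfide to an alkyne, 395 steps: -75.2 kcal/mol, 18%; this step's class, 206 steps: -23.6 kcal/mol, 39%; an electrocyclic ring opening of a cyclobutenone to a vinylketene, 709 steps: -1.0 kcal/mol, 59%. Within 4 points of the median of this step's class: there lie eight of ten or more of its steps, and so much a next step of the class has to allow for; less far the more downhill that next step is.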